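As someone who makes molecules, I look at the substituents. The azide `CS(=O)(=O)[N:1]=[N+:7]=[N-:2]` carries a methanesulfonyl group on N1, and the far end of the azide chain, N2, carries no substituent. The alkyne `C[C:6]#[C:8]OC` has a methoxy group on C8 and a methyl group on C6, so its two ends differ.

With labels on the reacting atoms, the step is written `CS(=O)(=O)[N:1]=[N+:7]=[N-:2].CO[C:8]#[C:6]C>>CO[c:8]1[n:1](S(C)(=O)=O)[n:7][n:2][c:6]1C`. As drawn, from left to right, this step is a 1,3-dipolar cycloaddition of an azide to an alkyne.

Two bonds form. N1-C8 joins the sulfonyl-bearing nitrogen to the methoxy carbon, and N2-C6 joins the outer azide nitrogen to the methyl carbon. The product `COc1c(C)nnn1S(C)(=O)=O` is a five-membered ring of three nitrogens and two carbons, with the methanesulfonyl group and the methoxy group on neighbouring ring atoms.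

Before planning around this step, I have two questions. How high is the barrier, and how much does the figure depend on the level used? The saddle point and the minima on both sides were optimised at B3LYP-D3(BJ)/def2-SVP, and every other level here is a single point on those structures. The level is B3LYP-D3(BJ)/def2-SVP in the gas phase, the energies are given in electronic energy and a barrier is counted from the separated molecules, unless something else is named.

What does a change of level do to this barrier? In electronic energy in the gas phase, the change from B3LYP-D3(BJ)/def2-SVP to M06-2X/6-31G(d)//B3LYP-D3(BJ)/def2-SVP raises the barrier, counted from the separated molecules, by 5.0 kcal/mol. Swap the basis set next, and in electronic energy in the gas phase, the change from B3LYP-D3(BJ)/def2-SVP to M06-2X/6-311+G(d,p)//B3LYP-D3(BJ)/def2-SVP raises the barrier, counted from the separated molecules, by 6.3 kcal/mol. Now take another functional with its own basis set: in electronic energy in the gas phase, the change from B3LYP-D3(BJ)/def2-SVP to PBE0-D3(BJ)/def2-TZVP//B3LYP-D3(BJ)/def2-SVP raises the barrier, counted from the separated molecules, by 4.2 kcal/mol. What part does the dispersion term play in the level of the optimisation? At B3LYP-D3(BJ)/def2-SVP, in electronic energy, the D3(BJ) dispersion term lowers the barrier, counted from the separated molecules, by 6.4 kcal/mol.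

Now the barriers themselves, in the same order. The calculation starts from a barrier of 7.3 kcal/mol in electronic energy above the separated molecules at B3LYP-D3(BJ)/def2-SVP in the gas phase. Next stands a barrier of 12.3 kcal/mol in electronic energy above the separated molecules at M06-2X/6-31G(d)//B3LYP-D3(BJ)/def2-SVP in the gas phase. Then comes a barrier of 13.6 kcal/mol in electronic energy above the separated molecules at M06-2X/6-311+G(d,p)//B3LYP-D3(BJ)/def2-SVP in the gas phase. After that the calculation has a barrier of 11.5 kcal/mol in electronic energy above the separated molecules at PBE0-D3(BJ)/def2-TZVP//B3LYP-D3(BJ)/def2-SVP in the gas phase. Last comes a barrier of 13.7 kcal/mol in electronic energy above the separated molecules at B3LYP/def2-SVP//B3LYP-D3(BJ)/def2-SVP in the gas phase.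

The other end of the path matters to anyone making the ring: how far apart in energy do the two sides lie? The optimised structures give a reaction energy that comes to -71.0 kcal/mol in electronic energy between the separate, relaxed molecules of the two sides at B3LYP-D3(BJ)/def2-SVP in the gas phase. Next stands a reaction energy that comes to -73.9 kcal/mol in electronic energy between the separate, relaxed molecules of the two sides at M06-2X/6-31G(d)//B3LYP-D3(BJ)/def2-SVP in the gas phase. Then comes a reaction energy that comes to -69.0 kcal/mol in electronic energy between the separate, relaxed molecules of the two sides at M06-2X/6-311+G(d,p)//B3LYP-D3(BJ)/def2-SVP in the gas phase. After that the calculation has a reaction energy that comes to -71.1 kcal/mol in electronic energy between the separate, relaxed molecules of the two sides at PBE0-D3(BJ)/def2-TZVP//B3LYP-D3(BJ)/def2-SVP in the gas phase. Last comes a reaction energy that comes to -63.0 kcal/mol in electronic energy between the separate, relaxed molecules of the two sides at B3LYP/def2-SVP//B3LYP-D3(BJ)/def2-SVP in the gas phase.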